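`C#[C:5][CH2:9][OH:2].CN(C)[C:3](O)=[O:6]`

The question is how high the barrier is for the step that carries C5 from C9 to C3 and H2 from O2 to O6, and what its transition state looks like. What the forecaster could see were the structures and the bonds that change; what it could not see was any number of the calculation. Partner A is `C#[C:5][CH2:9][OH:2]`, which bears O2, C5, H2 and C9, and partner B is `CN(C)[C:3](=[O:6])O`, which bears C3 and O6. In partner A, C9 carries O2 and C5, H2 stands on O2, and C5 belongs to the carbon-carbon triple bond. In partner B, C3 carries O6 as its carbonyl oxygen, a hydroxyl group and a dimethylamino group. C5-C3 forms and H2-O6 forms, while C9-C5 breaks and O2-H2 breaks. C9-O2 rises to a double bond, and C3-O6 drops to a single bond. The products are `[CH2:9]=[O:2]` and `C#[C:5][C:3](O)([OH:6])N(C)C`. The reacting atoms O2, H2, O6, C3, C5 and C9 form a ring of six atoms at the transition state.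

The forecaster reasoned that this step would be strongly uphill. It reasoned that a carbon-carbon single bond and the carbonyl pi bond of partner B would be sacrificed. The return should be only the weak pi bond of C9-O2 and a tetrahedral carbon with two hydroxyl groups. The dimethylamino group was thought to make C3 a poor electrophile. The alkynyl group should help the reorganisation of the carbon-carbon bonds, but it should fail to offset that cost. A strongly uphill step should have its transition state close to the product side. The forecaster pictured C9-C5 largely broken and C5-C3 advanced. It pictured H2 on its way to O6 and O2-H2 stretched. The forecaster guessed a barrier, a C9-C5 length and an O2-H2 length, and it expected a late transition state.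

Now the calculation. The optimised saddle point has a single imaginary frequency of 405i cm-1. Of the stretching of the four forming and breaking bonds in the imaginary mode, C5-C3 makes up 48%, and of the stretching of the four forming and breaking bonds in the imaginary mode, C9-C5 makes up 32%.

The geometry comes next. The breaking carbon-carbon bond opens the account, with a C9-C5 distance of 1.47 Å at the reactant end of the path and a C9-C5 distance of 2.27 Å at the transition state. The forecast of 2.15 Å for C9-C5 is 0.12 Å shorter than the calculated value and counts as a hit. The breaking oxygen-hydrogen bond shows an O2-H2 distance of 0.98 Å at the reactant end of the path and an O2-H2 distance of 1.48 Å at the transition state. The forecast of 1.25 Å for O2-H2 is 0.23 Å shorter than the calculated value. On the forming side stand a C5-C3 distance of 2.14 Å and an H2-O6 distance of 1.03 Å. The finished bonds come to a C5-C3 distance of 1.51 Å at the product end of the path and an H2-O6 distance of 0.98 Å.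

Then the energy. What follows is electronic energy at M06-2X/def2-TZVP on geometries from B3LYP-D3(BJ)/def2-SVP in the gas phase wherever nothing else is named, with each barrier counted from the complex of the two partners. The step as a whole carries a reaction energy in electronic energy between the minima at the two ends of the path at M06-2X/def2-TZVP//B3LYP-D3(BJ)/def2-SVP in the gas phase that comes to 41.8 kcal/mol. To reach the saddle point geometry, the two molecules pay for their deformation: the electronic distortion energy of partner A at B3LYP-D3(BJ)/def2-SVP in the gas phase, 125.9 kcal/mol, is larger than that of partner B, 24.1 kcal/mol. Against that stands an electronic interaction energy of -97.6 kcal/mol between the two distorted partners at the transition state at B3LYP-D3(BJ)/def2-SVP in the gas phase. The same saddle point carries a barrier of 52.5 kcal/mol in electronic energy above the separated molecules at B3LYP-D3(BJ)/def2-SVP in the gas phase. The step faces a barrier of 70.3 kcal/mol in electronic energy above the complex of the two partners at M06-2X/def2-TZVP//B3LYP-D3(BJ)/def2-SVP in the gas phase. The blind forecast of 48.0 kcal/mol for the barrier in electronic energy above the complex of the two partners at M06-2X/def2-TZVP//B3LYP-D3(BJ)/def2-SVP in the gas phase lies 22.3 kcal/mol under the calculated value.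

What remains is the look of the transition state. By bond order is meant the Wiberg bond order in the IAO basis, by charge the IAO charge, at B3LYP-D3(BJ)/def2-SVP. The two carbon-oxygen bonds show C9-O2 with a bond order of 1.65 at the transition state and C3-O6 with a bond order of 1.17. On the breaking side, C9-C5 has made 75% of its change in bond order, and O2-H2 has made 82% of its change in bond order. On the forming side, H2-O6 has made 81% of its change in bond order, and C5-C3 has made 37% of its change in bond order. C5-C3 is thus less advanced than the forecaster pictured. Along the path the bonds change in one stage, with a synchronicity of 0.85 at the transition state. On average the four forming and breaking bonds stand at 69% of their change in bond order at the transition state. The blind forecast that the transition state would be late holds: the transition state is late.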